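`C[C:9](=O)[O:1]/[CH:8]=[C:4](/CC#N)[C:6](C)=[O:5]>>C[C:9](=O)[O:5]/[C:6](C)=[C:4](/CC#N)[CH:8]=[O:1]`

`C[Si](C)(C)/[C:4](=[CH:8]/[O:1][C:9](C)=O)[C:6](C)=[O:5]>>C[Si](C)(C)/[C:4]([CH:8]=[O:1])=[C:6](\C)[O:5][C:9](C)=O`

As drawn, from left to right, either reaction is a 1,5-shift of an acyl group between the two oxygens of an enol ester of a 1,3-dicarbonyl compound.

Common to the cyanomethyl member and the trimethylsilyl member is the chain O1, C8, C4, C6, O5, with an acetyl group on O1. Each reactant is an enol acetate: O1 carries the acetyl group through its carbonyl carbon C9, C8 bears one hydrogen and is double-bonded to C4, and C4 is joined to C6, the carbonyl carbon of a methyl ketone whose oxygen is O5. In both reactions the O5-C9 bond forms and the O1-C9 bond breaks, and the acetyl group passes from one oxygen to the other. As drawn, C6-C4 and C8-O1 each rise to a double bond, while O5-C6 and C4-C8 each drop to a single bond. The one group that differs stands on C4, the middle atom of the chain, next to C8 and C6 and two bonds from each oxygen. C4 keeps all three of its neighbours. In the cyanomethyl member the group is a methylene carrying a cyano group, bound to C4 through the methylene carbon; in the trimethylsilyl member it is a silicon atom carrying three methyl groups, bound to C4 through silicon. Each product is an enol acetate on O5, with C6 keeping its methyl group and double-bonded to C4, and with C4 bearing the varied group and an aldehyde group made of C8 and O1.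

A gap is called only where it is larger than 1.0 kcal/mol; the numbers compared are barriers at B3LYP-D3(BJ)/def2-SVP in the gas phase; either member's barrier starts from the reactant at its lowest located minimum; the geometries come from B3LYP-D3(BJ)/def2-SVP for both kinds of energy, the harmonic frequencies from the same level; the free energies are for 298.15 K, each molecule taken as an ideal gas at 1 atm.

The barriers in electronic energy are 18.0 kcal/mol for the cyanomethyl member and 18.7 kcal/mol for the trimethylsilyl member: 0.7 kcal/mol apart, and so too close to call.

In free energy, the cyanomethyl member has a barrier of 18.7 kcal/mol and the trimethylsilyl member one of 20.0 kcal/mol; the gap is 1.3 kcal/mol, and the lower barrier is the cyanomethyl member's.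

The barriers move by +0.7 kcal/mol for the cyanomethyl member and by +1.3 kcal/mol for the trimethylsilyl member between electronic energy and free energy; the trimethylsilyl member's barrier less the cyanomethyl member's makes a gap of +0.7 kcal/mol before the change and of +1.3 kcal/mol after, a move of 0.6 kcal/mol.

With 311 pairs of 235 reactions of this class counted, by size, the median move is 0.6 kcal/mol for a barrier and 0.4 kcal/mol for a gap, and eight gaps of ten move by 0.7 kcal/mol or less; among the 175 pairs with a called gap in electronic energy the order is the same in free energy for 148, the other way round for none and too close to call for 27; this pair is one of those counted.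

Where a further pair of the class comes in, take the gap in electronic energy as the estimate of the gap in free energy, usually to within 0.7 kcal/mol; the barriers themselves move somewhat further: 0.6 kcal/mol in the median against 0.4 kcal/mol, less than twice as far; none of these numbers says how accurate the harmonic treatment is.

Worked on this pair: a move of 0.6 kcal/mol, within the 0.7 kcal/mol that eight of ten keep; the order of the two is too close to call in electronic energy and called in free energy, with the cyanomethyl member the lower.

How often such an estimate holds was counted on some computed cases of the class; for further cases it may hold less often.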